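A: How high is the barrier when one ring swings past its neighbour in these molecules?

B: Let us read the drawings before we answer that. A neural network potential named OrbMol v2 gave the structures and energies.

A: Here is the first, compound P: `COc1ccc(S([NH:5][c:2]2[c:7]([n:4]ccc2)-[c:1]2[cH:6]ccc[c:8]2[O:3]C)(=O)=O)cc1`. The bond C7-C1 joins a pyridine ring to a benzene ring, and a sulfonyl group on the nitrogen at C2 leads out to a second methoxy-bearing benzene ring.

B: Around C7-C1 of compound P, C8 bears a methoxy group, C6 bears a hydrogen, C2 bears a nitrogen substituent and N4 is bare.

A: The second is compound Q: `c1c[cH:18][c:11]([c:12]([O:10]C)c1)-[n:13]1[c:15](c(-c2nc(no2)-c2cccs2)n[n:16]1)[NH2:17]`. Its bond N13-C11 joins a benzene ring to a five-membered ring holding three nitrogens, and the carbon beside C15 carries an oxadiazole ring with a thiophene ring on it.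

B: Around N13-C11 of compound Q, C15 bears an amino group, N16 is bare, C12 bears a methoxy group and C18 bears a hydrogen.

A: The third is compound R: `[c:20]1([NH2:27])[c:25](-[c:23]2[c:19](OC)cc(OC)c[cH:26]2)[n:21]c2n1cccc2`. Here C25-C23 joins a benzene ring with two methoxy groups to the five-membered half of a fused bicycle, whose other half is a six-membered ring sharing a nitrogen.

B: Of the four atoms beside the axis of compound R, C19 bears a methoxy group, C26 bears a hydrogen, C20 bears an amino group and N21 is bare.

A: What do all of them do on the way over?

B: In each the step is a biaryl-type turn through the plane. Take compound P first. In the flat form of compound P C2 lines up with C6, and N4 with C8. At the saddle point the twist about C7-C1 of compound P comes to 1°; it is about 50° in the form it leaves and about 70° in the form it reaches. At the transition state, where C2 of compound P meets C6, H5···H6 is down to 1.80 Å. At the saddle point the contact H5···O3 of compound P comes to 5.5 Å; it is 1.9 Å in the form it leaves and 4.1 Å in the form it reaches.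

A: Now the ring with three nitrogens. At the transition state C15 of compound Q faces C18 and N16 faces C12. At the transition state the twist of one ring against the other of compound Q comes to 7°; it is about 50° in the form it leaves and about 70° in the form it reaches. At the transition state, where C15 of compound Q meets C18, H17···H18 is down to 1.84 Å. At the transition state H17···O10 of compound Q comes to 5.4 Å; it is 2.1 Å in the form it leaves and 3.2 Å in the form it reaches.

B: Last comes the fused bicycle. At the saddle point C20 of compound R faces C26 and N21 faces C19. The twist of one ring against the other of compound R moves from about 60° through 0° at the saddle to about 60°. At the saddle point, where C20 of compound R meets C26, H27···H26 is down to 2.19 Å. The group joined through C20-N27 of compound R turns as well.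

A: How do the barriers rank?

B: Counting starts at the starting minimum, in gas-phase electronic energy.

A: The computation returns a saddle point 19.5 kcal/mol above the start for compound P and a climb of 13.6 kcal/mol to the saddle point for compound Q. The last path has a 4.7 kcal/mol barrier for compound R.

B: Each barrier comes from one starting conformer only.

A: And where does each path end?

B: The second minimum of compound P sits 3.1 kcal/mol above the first. The second minimum of compound Q sits 1.3 kcal/mol above the first. The end minus the start of compound R is 0.1 kcal/mol, too little to call one the lower.

A: Then give me the order.

B: Ranked by rising barrier: compound R, compound Q, compound P.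

A: Compound P carries its sulfonyl arm, compound Q its oxadiazole and thiophene rings, and compound R its fused six-membered ring.

B: These molecules differ in more than the groups beside the axis.

A: Did the search go past these paths?

B: Each molecule has a single located saddle point here, and others may exist.

A: What stands behind these energies?

B: The potential was trained to match ωB97M-V in def2-TZVPD.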